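`CC(=O)[C:9]#[N+:8][N-:5]C.CS[C:2]#[CH:3]`

The bonds to be made are C9-C2 and N5-C3, and the reaction that needs them is `CC(=O)[C:9]#[N+:8][N-:5]C.CS[C:2]#[CH:3]>>CS[c:2]1[c:9](C(C)=O)[n:8][n:5](C)[cH:3]1`. No bond is drawn as broken outright: C9-N8 and C2-C3 are triple bonds on the left and stand as ring bonds on the right. As drawn, from left to right, this step is a 1,3-dipolar cycloaddition of a nitrile imine to an alkyne.

On the left, C9 carries the acetyl group and is triply bonded to N8, which bears the formal positive charge. N5 bears the formal negative charge and carries the methyl group. In the other molecule, C2 carries the methylthio group and C3 carries the terminal hydrogen. The new bonds join the two ends of the chain C9, N8, N5 to the two alkyne carbons, so a five-membered ring closes, with C2, C9, N8, N5 and C3 as its members. The drawing pairs C9 with C2 and N5 with C3. In the product, each group stays on the atom that carried it, C3 keeps its hydrogen, and neither formal charge remains.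

What the structures cannot tell is the energy. How high is the saddle point between these two sides, and how far does that number differ from one level of theory to the next? What is the reaction energy at each level?

The saddle point and the minima on both sides were optimised at B3LYP-D3(BJ)/def2-SVP in gas phase, and every other level named here is a single point on those structures. Energies are given in electronic energy at B3LYP-D3(BJ)/def2-SVP in the gas phase and a barrier is counted from the separated molecules, unless something else is named. For the geometry's own level, the calculation finds a 4.5 kcal/mol barrier at B3LYP-D3(BJ)/def2-SVP in the gas phase, in electronic energy, above the separated molecules. The first single point, with the same basis set, yields an 11.2 kcal/mol barrier at B3LYP/def2-SVP//B3LYP-D3(BJ)/def2-SVP in the gas phase, in electronic energy, above the separated molecules. The second, with a change of basis set alone, brings a 6.9 kcal/mol barrier at B3LYP-D3(BJ)/def2-TZVP//B3LYP-D3(BJ)/def2-SVP in the gas phase, in electronic energy, above the separated molecules. The third, with another functional and another basis set, comes to a 6.7 kcal/mol barrier at M06-2X/6-31G(d)//B3LYP-D3(BJ)/def2-SVP in the gas phase, in electronic energy, above the separated molecules.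

Now the energy of the whole step, from the two open-chain molecules to the ring. The geometry's own level has a reaction energy of -113.5 kcal/mol at B3LYP-D3(BJ)/def2-SVP in the gas phase, in electronic energy, between the separate, relaxed molecules of the two sides. The first single point yields a reaction energy of -105.6 kcal/mol at B3LYP/def2-SVP//B3LYP-D3(BJ)/def2-SVP in the gas phase, in electronic energy, between the separate, relaxed molecules of the two sides. The second brings a reaction energy of -103.5 kcal/mol at B3LYP-D3(BJ)/def2-TZVP//B3LYP-D3(BJ)/def2-SVP in the gas phase, in electronic energy, between the separate, relaxed molecules of the two sides. The third comes to a reaction energy of -120.3 kcal/mol at M06-2X/6-31G(d)//B3LYP-D3(BJ)/def2-SVP in the gas phase, in electronic energy, between the separate, relaxed molecules of the two sides.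

What remains is the size of each shift against the level on which the structures were found, in the same order of levels. To begin with, in electronic energy in the gas phase, the change from B3LYP-D3(BJ)/def2-SVP to B3LYP/def2-SVP//B3LYP-D3(BJ)/def2-SVP raises the barrier, counted from the separated molecules, by 6.7 kcal/mol. Next, in electronic energy in the gas phase, the change from B3LYP-D3(BJ)/def2-SVP to B3LYP-D3(BJ)/def2-TZVP//B3LYP-D3(BJ)/def2-SVP raises the barrier, counted from the separated molecules, by 2.4 kcal/mol. Finally, in electronic energy in the gas phase, the change from B3LYP-D3(BJ)/def2-SVP to M06-2X/6-31G(d)//B3LYP-D3(BJ)/def2-SVP raises the barrier, counted from the separated molecules, by 2.2 kcal/mol.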